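The forecaster thought at once of a four-membered ring opening by an electrocyclic twist. It reasoned that four electrons would be involved, those of the breaking ring bond and those of the ring double bond.

What do the drawn structures show? The reactant is `C[C:4]1(C)[N:9]=[C:2](N)[C:8]1(C)N`, a ring of four atoms: C4, N9, C2 and C8. C4 carries two methyl groups, C2 an amino group, and C8 a methyl group and an amino group. The product is `C[C:4](C)=[N:9]/[C:2](N)=[C:8](\C)N`, an open chain of the same atoms. C8-C4 breaks. C2-C8 rises to a double bond, C2-N9 drops to a single bond, and C4-N9 rises to a double bond. The four reacting atoms form a ring of four at the transition state.

What did the forecaster expect for the height of the barrier? The forecaster reasoned that the opening ring would give up energy as the breaking bond stretched. It thought that the amino group on C8 would support the new double bond and the breaking bond with its lone pair. The forecaster argued that the open chain would be well delocalised, and that some of this gain would be felt at the transition state. It reasoned that the two methyl groups on C4 would help the trigonal centre developing there. The forecaster concluded that the barrier should lie under that of an unsubstituted opening of this kind.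

What did it expect for the geometry? The forecaster pictured a breaking bond stretched well beyond a normal single bond, with the new double bonds expected to be only partly made. The forecaster judged that the transition state would be central.

How do the numbers describe the bonds at the saddle point? A word on definitions: the bond orders are of Wiberg's kind, in the IAO basis and the charges are IAO charges, at B3LYP-D3(BJ)/def2-SVP on the data set's geometries. The calculation gives a C8-C4 distance of 2.25 Å at the transition state and a bond order of 0.41 for C8-C4. On the share of the change: C8-C4 has made 58% of its change in bond order. Around the rest of the ring the calculation gives a bond order of 1.19 for C2-C8, a bond order of 1.45 for C2-N9 and a bond order of 1.29 for C4-N9. The two atoms of the breaking bond come out as C8 with a charge of 0.02 e and C4 with a charge of 0.14 e.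

How high is the barrier? On the convention: what follows is electronic energy at B3LYP-D3/TZVP in the gas phase wherever nothing else is named, with each barrier counted from the reactant as the data set optimised it on its own. Bond orders and charges are ours, at B3LYP-D3(BJ)/def2-SVP on the geometries of the RGD1 data set; the energies are that set's own, at B3LYP-D3/TZVP; the set assigned the saddle point to this reaction with a trained classifier, and it reports no path followed from it at a DFT level. The data set lists this step in the opposite direction: the side told here as the reactant is the one that it lists as the product, and the barrier told here is counted from the data set's own energies of the saddle point and of that side. For the ring opening the calculation gives a barrier in electronic energy at B3LYP-D3/TZVP in the gas phase (above the reactant as the data set optimised it on its own) that comes to 24.8 kcal/mol. Between the two sides it gives a -6.0 kcal/mol reaction energy in electronic energy at B3LYP-D3/TZVP in the gas phase (between the molecules of the two sides, each as the data set optimised it on its own). For the way back, the closing of the ring, it gives a 30.8 kcal/mol reverse barrier in electronic energy at B3LYP-D3/TZVP in the gas phase (above the product as the data set optimised it on its own).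

What became of each item? On the barrier: the blind forecast of 27.0 kcal/mol for the barrier in electronic energy at B3LYP-D3/TZVP in the gas phase (above the reactant as the data set optimised it on its own) lies 2.2 kcal/mol over the calculated value. On the breaking bond: the blind forecast of 2.15 Å for C8-C4 at the transition state is 0.10 Å shorter than the calculated value and counts as a hit. On the place of the transition state: the blind forecast that the transition state would be central holds: this is a central transition state.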